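The forecaster thought at once of a methane loss from a single carbon. The starting molecule is `CC(C)NC=O`, and the labelled reaction is `C[CH:6]([NH:5]C=O)[CH3:2]>>C[C-:6]=[NH+:5]C=O.[CH4:2]`. C6 carries H6, the methyl carbon C2, a further methyl group and the nitrogen N5, which in turn bears the formyl group. As drawn, the bond C6-H6 breaks, the bond C2-C6 breaks, and the bond C2-H6 forms, so C2 leaves as methane with the hydrogen that sat on C6. Three of the named atoms, C2, C6 and H6, make up the ring at the saddle point, and N5 lies outside it.

What would a reader without a computer make of the cost? The forecaster reasoned that two strong single bonds are given up while a lone new bond to hydrogen comes back. It reasoned that the electron pair left on C6 would be largely nonbonding. The nitrogen lone pair was expected to help C6, but the forecaster thought that the formyl group would claim part of that lone pair. The forecaster concluded that the barrier should sit near the top of what it knew for methane losses helped by a neighbouring lone pair. The forecaster argued that so costly a step should have its transition state toward the product side, and it guessed late.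

And the bridging hydrogen? The forecaster pictured H6 roughly midway between the two carbons. It expected H6 to stay slightly closer to C6, since it thought that C2-C6 would be largely broken by the time the new bond matured.

What has to be known to begin with is where H6 stands between its two carbons. For reference, the optimised starting structure has C6-H6 at 1.10 Å at the reactant end of the path. At the saddle point the calculation finds C6-H6 at 1.23 Å at the transition state. On this distance, the forecast of 1.35 Å for C6-H6 came out 0.12 Å too long, which counts as a hit. How close has H6 come to the methyl carbon? The same geometry shows C2-H6 at 1.39 Å. The forecast of 1.40 Å for C2-H6 came out 0.01 Å too long, which counts as a hit. The third side of the triangle is the bond between the two carbons, which begins with C2-C6 at 1.53 Å at the reactant end of the path and is found with C2-C6 at 2.30 Å at the transition state.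

Distances alone do not tell how much bonding is left, and a second measure is needed. A word on that measure: the charges are IAO charges and the bond orders are of Wiberg's kind, in the IAO basis, at B3LYP-D3(BJ)/def2-SVP. By this count the triangle holds a bond order of 0.36 for C2-H6 at the transition state, a bond order of 0.58 for C6-H6 and a bond order of 0.50 for C2-C6. Outside the ring, the link to nitrogen carries a bond order of 1.22 for C6-N5. How far along is each change? For the new bond, C2-H6 stands at 37% of its change in bond order. For the two that are given up, C6-H6 stands at 38% of its change in bond order, and C2-C6 stands at 51% of its change in bond order. Over the set, the three forming and breaking bonds have made 42% of their change in bond order on average. The spread among them is expressed as a synchronicity of 0.89 at the transition state, and the path has a single stage. As to where the saddle point lies along the path, the blind forecast that the transition state would be late does not hold: the saddle point is central.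

Does charge pile up anywhere in the triangle? The methyl carbon goes from C2 with a charge of -0.39 e at the reactant end of the path to C2 with a charge of -0.50 e at the transition state. For the carbon that stays, the values are C6 with a charge of 0.02 e at the reactant end of the path and C6 with a charge of -0.08 e at the transition state.

The remaining question is how high the saddle point stands, and an energy needs its convention stated: what follows is electronic energy at ωB97M-V/def2-TZVP on geometries from B3LYP-D3(BJ)/def2-SVP in the gas phase wherever nothing else is named, with each barrier counted from the minimum at the reactant end of the path. The products lie at a reaction energy of 64.8 kcal/mol in electronic energy between the minima at the two ends of the path at ωB97M-V/def2-TZVP//B3LYP-D3(BJ)/def2-SVP in the gas phase. How much does the height depend on the functional? On the geometry's own method the climb comes out as a barrier of 84.6 kcal/mol in electronic energy above the minimum at the reactant end of the path at B3LYP-D3(BJ)/def2-SVP in the gas phase. A second functional yields a barrier of 89.7 kcal/mol in electronic energy above the minimum at the reactant end of the path at M06-2X/def2-TZVP//B3LYP-D3(BJ)/def2-SVP in the gas phase. The value to be judged is a barrier of 89.1 kcal/mol in electronic energy above the minimum at the reactant end of the path at ωB97M-V/def2-TZVP//B3LYP-D3(BJ)/def2-SVP in the gas phase. Against that figure, the blind forecast of 87.0 kcal/mol for the barrier in electronic energy above the minimum at the reactant end of the path at ωB97M-V/def2-TZVP//B3LYP-D3(BJ)/def2-SVP in the gas phase came out 2.1 kcal/mol too low.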